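Notes for later, the pair as drawn:

`CC(=O)N(C)[C:8]1=[C:3](Cl)[C:9](=[O:1])[C:10](=[O:6])[O:4]1>>CC(=O)N(C)[C:8]([C:3](Cl)=[C:9]=[O:1])=[O:4].[C-:10]#[O+:6]`

`Fc1ccc([C:8]2=[C:3](Cl)[C:9](=[O:1])[C:10](=[O:6])[O:4]2)cc1>>[O+:6]#[C-:10].Fc1ccc([C:8](=[O:4])[C:3](Cl)=[C:9]=[O:1])cc1`

The two reactions shown share their class: either one, taken from left to right as drawn, is a loss of carbon monoxide from a furan-2,3-dione to an alpha-oxoketene.

In both, one molecule with a five-membered ring stands on the left-hand side and two molecules stand on the right-hand side. On the left the ring runs O4, C8, C3, C9, C10 and back to O4, with a double bond C3-C8, a chlorine on C3, and the carbonyl oxygens O1 on C9 and O6 on C10. On the right, C10 and O6 make up carbon monoxide. The other molecule is an open chain: O4 is a carbonyl oxygen on C8, and C3 links C8 to the ketene unit of C9 and O1.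

Two bonds break: O4-C10 and C10-C9. Both are bonds of C10, and with them gone the ring is open. No pair of atoms unbonded on the left is bonded on the right. O4-C8 rises to a double bond, C9-C3 rises to a double bond, C3-C8 drops to a single bond, and C10-O6 rises to a triple bond.

The one changed group is the group on C8: in the acetyl(methyl)amino member it is acetyl(methyl)amino, bound through its nitrogen, and in the 4-fluorophenyl member it is 4-fluorophenyl, bound through a ring carbon. It stays on C8 on both sides. That puts it on an atom whose bonds change, through O4-C8 and C3-C8. O4, next to C8, carries the broken bond O4-C10, and the broken bond C10-C9 lies further off.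

A difference of 1.0 kcal/mol or less is too close to call; above that, the lower reaction energy is the more negative or less positive one; gas phase and electronic energy are common to the four reaction energies; for both members the reaction energy is taken between the separate, relaxed molecules of the two sides, right-hand side less left-hand side; the structures of reactants and products were optimised once, at B3LYP-D3(BJ)/def2-SVP, and both levels use them.

The acetyl(methyl)amino member has a reaction energy of 14.5 kcal/mol at M06-2X/def2-TZVP, the 4-fluorophenyl member one of 21.8 kcal/mol; the two differ by 7.3 kcal/mol, with the acetyl(methyl)amino member the lower.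

At ωB97M-V/def2-TZVP the acetyl(methyl)amino member shows a reaction energy of 13.4 kcal/mol, the 4-fluorophenyl member one of 20.5 kcal/mol: the acetyl(methyl)amino member is lower in reaction energy by 7.1 kcal/mol.

The 4-fluorophenyl member's reaction energy less the acetyl(methyl)amino member's equals the energy of an exchange on paper, in which the 4-fluorophenyl member's reaction runs forwards and the acetyl(methyl)amino member's backwards.

Putting ωB97M-V/def2-TZVP in place of M06-2X/def2-TZVP shifts the acetyl(methyl)amino member's reaction energy by -1.1 kcal/mol and the 4-fluorophenyl member's by -1.3 kcal/mol; the difference reads +7.3 kcal/mol at M06-2X/def2-TZVP and +7.1 kcal/mol at ωB97M-V/def2-TZVP and so changes by 0.2 kcal/mol.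

The count for this class covers 345 pairs built from 238 reactions: a reaction energy shifts by 0.6 kcal/mol in the median, a difference by 0.2 kcal/mol (sizes only); eight in ten differences change by 0.7 kcal/mol at most; ranking is possible at M06-2X/def2-TZVP for 197 pairs: at ωB97M-V/def2-TZVP the ranking comes out the same in 184, opposite in none, too close to call in 13; that count includes this pair.

On a further pair from this class, take the difference at ωB97M-V/def2-TZVP to be its value at M06-2X/def2-TZVP: within 0.7 kcal/mol of that value eight times out of ten; in 184 of the 197 ranked pairs the lower member stays the same; the 0.2 kcal/mol of a difference compares with 0.6 kcal/mol for a reaction energy on its own: at least double; the counts compare one setting with the other and give no verdict on either level.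

This pair's own difference changes by 0.2 kcal/mol between the two settings, within the rule's 0.7 kcal/mol; the ranking is the same both times: the acetyl(methyl)amino member lies lower at M06-2X/def2-TZVP and at ωB97M-V/def2-TZVP.

How often such an estimate holds was counted on some computed cases of the class; for further cases it may hold less often.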